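`Fc1cccc([C@H:4]([O:1][CH:9]=[CH2:2])[CH:3]=[CH2:5])c1`

I start with the ring. Six atoms carry every change: O1, C9, C2, C5, C3, C4. I trace them in `Fc1cccc([C@H:4]([O:1][CH:9]=[CH2:2])[CH:3]=[CH2:5])c1`. O1 is bonded to C4 and to C9. C9 has a double bond to C2. C4 carries the fluorophenyl group and the vinyl group made of C3 and C5. The two open ends of this chain are C2 and C5.

Now I go to `Fc1cccc(/[CH:4]=[CH:3]\[CH2:5][CH2:2][CH:9]=[O:1])c1` and mark the differences. C2-C5 forms. O1-C4 breaks. C9-O1 rises to a double bond, which gives the aldehyde. C4-C3 rises to a double bond, next to the arene. C2-C9 drops to a single bond. C3-C5 drops to a single bond. One bond forms, one breaks, four change their order. I commit to that list.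

In the calculation the six reacting atoms form a ring at the transition state, and its shape is a boat.

What is open? How high does this saddle point stand above the reactant? And how does the answer depend on the method that evaluates the same geometries?

I need a convention at this point: the level is ωB97M-V/def2-TZVP//B3LYP-D3(BJ)/def2-SVP in the gas phase and the energies are given in electronic energy, unless something else is named; a barrier is counted from the reactant at its lowest located minimum.

With that fixed, the saddle point has a barrier of 36.9 kcal/mol in electronic energy above the reactant at its lowest located minimum at ωB97M-V/def2-TZVP//B3LYP-D3(BJ)/def2-SVP in the gas phase.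

That is one value for one saddle point. I keep the geometries and vary the method: the barrier in electronic energy above the reactant at its lowest located minimum in the gas phase, always with the saddle point and the minima on both sides as optimised at B3LYP-D3(BJ)/def2-SVP, comes to 29.1 kcal/mol at B3LYP-D3(BJ)/def2-SVP, 37.1 kcal/mol at M06-2X/6-311+G(d,p), 32.8 kcal/mol at PBE0-D3(BJ)/def2-SVP and 36.9 kcal/mol at ωB97M-V/def2-TZVP.

Next I take the method of the geometry as the reference and look at the shifts one by one. For the first, set against B3LYP-D3(BJ)/def2-SVP, PBE0-D3(BJ)/def2-SVP//B3LYP-D3(BJ)/def2-SVP raises the barrier, counted from the reactant at its lowest located minimum, by 3.7 kcal/mol, both in electronic energy in the gas phase.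

For the second, set against B3LYP-D3(BJ)/def2-SVP, M06-2X/6-311+G(d,p)//B3LYP-D3(BJ)/def2-SVP raises the barrier, counted from the reactant at its lowest located minimum, by 8.0 kcal/mol, both in electronic energy in the gas phase.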